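What can be read off the page? Two five-membered ring ketones, `C[C@@H]1C=C(c2ncco2)CC1=O` and `C[C@H]1C=C(C=O)CC1=O`, differ in one group. The oxazol-2-yl member reacts as `C[C@@H:6]1[CH:3]=[C:9](c2ncco2)[CH2:2][C:4]1=[O:8]>>C/[CH:6]=[CH:3]/[C:9](c1ncco1)=[CH2:2].[C-:4]#[O+:8]`, and the formyl member takes the same labelled course. C4 is the carbonyl carbon, and it holds two ring bonds: one to C2, a methylene, and one to C6, which carries the methyl group. C6-C4 and C2-C4 both break, and C4 leaves with O8 as carbon monoxide. C6-C3 rises to a double bond, C9-C2 rises to a double bond, C4-O8 rises to a triple bond, and C3-C9 drops to a single bond.

Where does the change sit? The varied group stands on C9, an atom that keeps all its neighbours. C9 is bonded to C2, which loses its bond to C4, and to C3, which is bonded to C6. In the diene drawn on the product side, C9 holds an inner position.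

What could be said before any calculation? The forecaster reasoned that the group on C9 would work by conjugation with the growing diene. It expected a formyl group to be a stronger acceptor than an oxazol-2-yl ring. The forecaster thought the formyl group would therefore gain more delocalization between reactant and transition state. The forecaster expected the formyl member to have the lower barrier. The forecaster reasoned that the group would act at one remove from the breaking bonds, and it judged that this would keep the gap between the barriers within bounds.

Unless something else is named, an energy here is an electronic energy at ωB97M-V/def2-TZVP on geometries from B3LYP-D3(BJ)/def2-SVP in the gas phase, and a barrier is counted from the reactant at its lowest located minimum. The blind forecast that the formyl member would have the lower barrier holds: the barrier in electronic energy above the reactant at its lowest located minimum at ωB97M-V/def2-TZVP//B3LYP-D3(BJ)/def2-SVP in the gas phase for the oxazol-2-yl member, 54.3 kcal/mol, is higher than that for the formyl member, 52.9 kcal/mol. As for the size of the margin, the blind forecast of 1.5 kcal/mol for the gap by which the formyl member would lie below the other, both barriers taken in electronic energy above the reactant at its lowest located minimum at ωB97M-V/def2-TZVP//B3LYP-D3(BJ)/def2-SVP in the gas phase, came out 0.1 kcal/mol too large, which counts as a hit. Taken member against member, the barrier in electronic energy above the reactant at its lowest located minimum at ωB97M-V/def2-TZVP//B3LYP-D3(BJ)/def2-SVP in the gas phase of the oxazol-2-yl member lies 1.4 kcal/mol above that of the formyl member.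

What has to be known next is what the two saddle points look like. The bond orders are of Wiberg's kind, in the IAO basis and the charges are IAO charges, at B3LYP-D3(BJ)/def2-SVP. The two breaking bonds stand differently towards the varied group: C2 is bonded to C9 directly, while C6 is reached through C3. Which of the two has come further in the formyl member? C6-C4 is further along than C2-C4 at the transition state of the formyl member. Where on the path do the two saddle points stand? The transition state is central in both members. And how much of the rest answers to the change on C9? The two members are about the same in the mean share of their change in bond order that the two breaking bonds have made, the charge on C6, the charge on C2, the charge on C4 and the synchronicity, all at the transition state.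

Where does the step end, once the products have separated? The reaction energy in electronic energy between the separate, relaxed molecules of the two sides at ωB97M-V/def2-TZVP//B3LYP-D3(BJ)/def2-SVP in the gas phase for the oxazol-2-yl member, 25.9 kcal/mol, is higher than that for the formyl member, 24.5 kcal/mol. How much of the margin hangs on the method used for the energies? The barrier in electronic energy above the reactant at its lowest located minimum at B3LYP-D3(BJ)/def2-SVP in the gas phase for the formyl member, 49.6 kcal/mol, is lower than that for the oxazol-2-yl member, 51.4 kcal/mol.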